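Bonds to make and break, by label, all read off one drawn line: `COC(=O)O[C:2](/[CH:5]=[CH:9]/CCC[CH:1]=[CH2:6])=[CH2:3]>>COC(=O)O[C:2]1=[CH:5][C@H:9]2CCC[C@@H:1]2[CH2:6][CH2:3]1`. As drawn, from left to right, this step is an intramolecular Diels-Alder reaction. Two bonds have to be made: C9-C1 and C3-C6. The other four changes are changes of order, and no bond breaks outright. C5-C2 rises to a double bond. C9-C5 drops to a single bond, C2-C3 drops to a single bond, and C1-C6 drops to a single bond.

Now the reactant. It is one open chain, with both reacting parts in a single molecule. The four-carbon piece runs C3, C2, C5, C9, with double bonds drawn at C2-C3 and C9-C5, joined through the single bond C5-C2. C3 is a bare methylene end. C2 has no hydrogen: it carries the oxygen of the methyl carbonate group, the one substituent on these reacting atoms that is attached through oxygen. C5 bears one hydrogen. The C9-C5 double bond is drawn E. C9 bears one hydrogen and the start of a tether of three methylene groups. That tether ends at C1, the inner carbon of a terminal alkene, and C6 is the methylene end of that alkene.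

The product is a bicycle. A new six-membered ring, C2, C5, C9, C1, C6, C3, is fused along C9-C1 to a new five-membered ring that holds the three tether carbons. C9 and C1 are now stereocentres, each with one hydrogen, and the carbonate oxygen stays on C2, at the ring double bond. Geometries from B3LYP-D3(BJ)/def2-SVP; on them electronic energies in the gas phase, barriers from the reactant at its lowest located minimum. At B3LYP-D3(BJ)/def2-SVP this step's barrier is 21.8 kcal/mol, at ωB97M-V/def2-TZVP 26.2 kcal/mol: a move by +4.4 kcal/mol. The class's own record, 329 steps computed alike: a median move of +5.0 kcal/mol, eight of ten from +4.1 kcal/mol to +6.1 kcal/mol: this step lies inside that span. What to allow for on a next step of this class computed alike: 1.1 kcal/mol around the barrier at B3LYP-D3(BJ)/def2-SVP with the class's median added, as in eight of ten or more of these steps. On this step itself 21.8 kcal/mol with the median added gives 26.8 kcal/mol, 0.6 kcal/mol from the 26.2 kcal/mol at ωB97M-V/def2-TZVP: within that allowance.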